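Which of the two orientations of this cycloaddition has the lower barrier, and what do its transition states look like?

Start with what is drawn. The diene is `COB(OC)/[CH:9]=[CH:5]/[CH:6]=[CH2:1]`. C9, at one end, carries the dimethoxyboryl group, C5 and C6 are the inner carbons, and C1 is a bare methylene end. The alkyne is `O=[N+]([O-])[C:4]#[C:8]C(F)(F)F`. Its triple bond joins C4, which bears the nitro group, to C8, which bears the trifluoromethyl group. Each molecule thus has two different ends, so they can meet in two ways.

On the meta path, `COB(OC)/[CH:9]=[CH:5]/[CH:6]=[CH2:1].O=[N+]([O-])[C:4]#[C:8]C(F)(F)F>>COB(OC)[C@@H:9]1[CH:5]=[CH:6][CH2:1][C:4]([N+](=O)[O-])=[C:8]1C(F)(F)F`, C1-C4 and C9-C8 form. The boryl-bearing C9 then stands next to C8 and its trifluoromethyl group, and the nitro group stands on C4, next to C1. On the ortho path, `COB(OC)/[CH:9]=[CH:5]/[CH:6]=[CH2:1].O=[N+]([O-])[C:4]#[C:8]C(F)(F)F>>COB(OC)[C@H:9]1[CH:5]=[CH:6][CH2:1][C:8](C(F)(F)F)=[C:4]1[N+](=O)[O-]`, C1-C8 and C9-C4 form. Here C9 stands next to C4 and its nitro group, and the trifluoromethyl group stands on C8, next to C1. Along either path the reacting atoms form a ring of six atoms at the transition state. C6-C5 rises to a double bond, C1-C6 and C5-C9 each drop to a single bond, and C4-C8 drops from a triple to a double bond.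

What should one expect from the structures alone? The forecaster reasoned that the nitro group would make the remote carbon C8 the more electrophilic end of the triple bond. It reasoned that the boryl group would leave the larger reactive coefficient on C1 and that C1 would be the freer end as well. The ortho pairing of C1 with C8 should then suit the polarization of both molecules. The forecaster argued that the meta pairing would be mismatched and that C9 would have to close onto the carbon with the trifluoromethyl group. The forecaster expected that the ortho transition state would lie clearly below the meta one.

Turning to the energies, unless something else is named, barriers are counted from the separated molecules and given in electronic energy, in the gas phase, at ωB97M-V/def2-TZVP//B3LYP-D3(BJ)/def2-SVP. The blind forecast that the ortho path would have the lower barrier holds: the barrier in electronic energy above the separated molecules at ωB97M-V/def2-TZVP//B3LYP-D3(BJ)/def2-SVP in the gas phase on the meta path, 8.1 kcal/mol, is higher than that on the ortho path, 6.9 kcal/mol. On the size of the separation, the blind forecast of 2.0 kcal/mol for the gap by which the ortho path would lie below the other, both barriers taken in electronic energy above the separated molecules at ωB97M-V/def2-TZVP//B3LYP-D3(BJ)/def2-SVP in the gas phase, came out 0.8 kcal/mol too large, which counts as a hit. In the calculation, the barrier in electronic energy above the separated molecules at ωB97M-V/def2-TZVP//B3LYP-D3(BJ)/def2-SVP in the gas phase of the ortho path lies 1.2 kcal/mol below that of the meta path. Taking these barriers as the measure, the ortho path is favoured over the meta path, of the paths computed.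

Next come the transition states themselves. The bond orders are of Wiberg's kind, in the IAO basis, at B3LYP-D3(BJ)/def2-SVP. C1-C4 stands at 22% of its change in bond order at the meta transition state, and C9-C8 stands at 19% of its change in bond order. Put into words for that pair, C1-C4 and C9-C8 are about equally far along at the meta transition state. The ortho transition state comes next: C1-C8 stands at 24% of its change in bond order at the ortho transition state, and C9-C4 stands at 16% of its change in bond order. How do the two pairs compare on average? The mean share of their change in bond order that the two forming bonds have made at the meta transition state, 20%, and that at the ortho transition state, 20%, are about the same. How even is the bond making within each pair? The synchronicity at the ortho transition state, 0.80, is smaller than that at the meta transition state, 0.94. Where on the path do the two saddle points stand? The transition state is early in both paths.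

And the products? The reaction energy in electronic energy between the separate, relaxed molecules of the two sides at ωB97M-V/def2-TZVP//B3LYP-D3(BJ)/def2-SVP in the gas phase on the meta path, -84.7 kcal/mol, is higher than that on the ortho path, -86.0 kcal/mol. The same two transition states can also be read at the level of the geometries, where the barrier in electronic energy above the separated molecules at B3LYP-D3(BJ)/def2-SVP in the gas phase on the meta path, 1.6 kcal/mol, is higher than that on the ortho path, 0.1 kcal/mol.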